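The forecaster could see the structures and the bonds that change, along with the level and the medium; it could see no number of the calculation. The step it saw is drawn as `C=[CH:9][N:8](C)/[N:5]=[CH:4]\C>>C=[CH:9]/[N+:5](=[CH:4]/C)[N-:8]C`. On the left, N8 carries a methyl group, the vinyl group through C9, and N5, while N5 is double-bonded to C4, which bears a methyl group of its own. On the right, C9 sits on N5, which has a formal positive charge, and N8 has a formal negative charge and keeps only its methyl group and N5. So C9-N5 forms and N8-C9 breaks, and the vinyl group has crossed from one nitrogen to its neighbour.

What would a reader with only this drawing make of it? The forecaster reasoned that a charge-separated product would lie above the neutral reactant. It pictured C9 bridging both nitrogens at the top of the path. The forecaster judged such a shift orbitally difficult for a closed-shell molecule. It reasoned that neither the nitrogen lone pair nor the vinyl pi system would offer an easy route. The forecaster expected a barrier of the order seen for forbidden or near-forbidden shifts. It concluded that the transition state should resemble the less stable product. The forecaster expected C9-N5 to be fairly short at that point and N8-C9 to be noticeably stretched. It expected the two lengths to stay comparable in so tight a bridge.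

Each of these claims needs a number, and the sceptic's questions come one at a time. Is there a saddle point at all between these two structures? The calculation locates one with a single imaginary frequency of 604i cm-1, and the path runs in one stage. Which motion does that mode carry? N8-C9 makes up 83% of the stretching of the two forming and breaking bonds in the imaginary mode, and C9-N5 makes up 17% of the stretching of the two forming and breaking bonds in the imaginary mode.

How long is the link that has to go? The path opens with N8-C9 at 1.40 Å at the reactant end of the path, and then comes N8-C9 at 1.74 Å at the transition state. The forecast of 1.88 Å for N8-C9 was 0.14 Å too long, which counts as a hit.

What about the new link? Its reference stands at the far end, with C9-N5 at 1.44 Å at the product end of the path. Next to that stands C9-N5 at 1.53 Å at the transition state. The forecast of 1.80 Å for C9-N5 was 0.27 Å too long. Set side by side, C9-N5 at the transition state, 1.53 Å, is shorter than N8-C9, 1.74 Å.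

Lengths alone leave open how much bonding has changed, and that question needs a measure of its own. The charges are IAO charges and the bond orders are of Wiberg's kind, in the IAO basis, at B3LYP-D3(BJ)/def2-SVP. The two changing links stand at C9-N5 with a bond order of 0.76 at the transition state and N8-C9 with a bond order of 0.53. C9-N5 stands at 77% of its change in bond order, and N8-C9 stands at 55% of its change in bond order. The two forming and breaking bonds have made 66% of their change in bond order on average, with a synchronicity of 0.83 at the transition state. As for where the saddle point lies along the path, the blind forecast that the transition state would be late holds: the transition state is late.

One further bond is on the list of changes, C4-N5, drawn double on both sides. The optimised structure has C4-N5 with a bond order of 1.57 at the transition state.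

And what happens to the charge on the atoms involved? On the two nitrogens the path opens with -0.21 e on N5 at the reactant end of the path and -0.09 e on N8. Next stand -0.02 e on N5 at the transition state and -0.28 e on N8.

The question of cost is left, and it needs a stated convention. What follows is electronic energy at ωB97M-V/def2-TZVP on geometries from B3LYP-D3(BJ)/def2-SVP in the gas phase wherever nothing else is named, with each barrier counted from the minimum at the reactant end of the path. Between the two structures the calculation finds a reaction energy in electronic energy between the minima at the two ends of the path at ωB97M-V/def2-TZVP//B3LYP-D3(BJ)/def2-SVP in the gas phase that comes to 28.0 kcal/mol. How high is the pass itself? The climb comes out as a barrier in electronic energy above the minimum at the reactant end of the path at ωB97M-V/def2-TZVP//B3LYP-D3(BJ)/def2-SVP in the gas phase that comes to 74.1 kcal/mol. The blind forecast of 48.0 kcal/mol for the barrier in electronic energy above the minimum at the reactant end of the path at ωB97M-V/def2-TZVP//B3LYP-D3(BJ)/def2-SVP in the gas phase was 26.1 kcal/mol too low.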